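Which bonds have to be made and broken in `Fc1cc(F)cc([CH2:1]/[CH:6]=[CH:8]\[CH:10]=[CH:7]/[CH:11]=[CH2:5])c1>>Fc1cc(F)cc(/[CH:1]=[CH:6]/[CH:8]=[CH:10]\[CH:7]=[CH:11]/[CH3:5])c1`?

As drawn, from left to right, this step is a [1,7]-sigmatropic hydrogen shift.

One bond forms and one breaks: H1-C5 forms and H1-C1 breaks. The hydrogen H1 leaves C1 and ends on C5. These two carbons stand at the two ends of one unbranched chain of seven carbons, which runs C1, C6, C8, C10, C7, C11, C5.

What lies along that chain in the reactant? C1 is a saturated methylene carbon. It bears H1, a second hydrogen, the aryl ring and C6. From C6 onward the chain is a conjugated triene, with double bonds at C6-C8, C10-C7 and C11-C5, and single bonds at C8-C10 and C7-C11. The double bonds C6-C8 and C10-C7 are drawn cis. C5 is the terminal methylene carbon of the triene and carries two hydrogens.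

What is the aryl ring on C1? It is a phenyl ring with two fluorine atoms, both meta to the ring carbon bonded to C1. No bond of this ring changes in the step.

How do the chain's other bonds respond? C1-C6, C8-C10 and C7-C11 each rise to a double bond. C6-C8, C10-C7 and C11-C5 each drop to a single bond.

What is new in the product? Its triene now has double bonds at C1-C6, C8-C10 and C7-C11, and it is conjugated with the aryl ring. C1-C6 is drawn trans, C8-C10 and C7-C11 cis. C1 now bears one hydrogen beside the aryl ring, and C5 is a methyl carbon carrying the former H1.

Geometries from B3LYP-D3(BJ)/def2-SVP; on them electronic energies in the gas phase, barriers from the reactant at its lowest located minimum. -2.4 kcal/mol: by so much this step's barrier moves from B3LYP/def2-SVP, 20.5 kcal/mol, to B3LYP-D3(BJ)/def2-SVP, 18.1 kcal/mol. Its class, 151 steps computed alike, has a median of -2.3 kcal/mol for that change, with eight of ten from -5.0 kcal/mol to -0.9 kcal/mol: this step lies inside that span. What to allow for on a next step of this class computed alike: 2.7 kcal/mol around the barrier at B3LYP/def2-SVP with the class's median added, as in eight of ten or more of these steps. For this step too the sum came within the allowance: 18.2 kcal/mol, 0.1 kcal/mol from its barrier at B3LYP-D3(BJ)/def2-SVP.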